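Look first at what sits on the reacting atoms of `CO[C:6]([O:8][C@H:2](C(C)=O)[CH:1]=[CH2:5])=[CH2:4]`. C6 carries a methoxy group besides O8 and the methylene end C4. C2 carries an acetyl group and the vinyl unit made of C1 and C5. What has to happen on the way to `CO[C:6](=[O:8])[CH2:4][CH2:5]/[CH:1]=[CH:2]/C(C)=O`? C4-C5 forms and O8-C2 breaks. C6-O8 rises to a double bond and so does C2-C1, while C4-C6 drops to a single bond and so does C1-C5. At the transition state the reacting atoms form a ring of six atoms, a chair, with the acetyl carbonyl group s-cis to the growing C2-C1 double bond.

How high would you place the climb from the drawing alone? The forecaster reasoned that the methoxy group on C6 pushes electron density toward C4 and steadies positive charge growing at C6. That should bring the barrier below that of a plain allyl vinyl ether. The forecaster thought the acetyl group on C2 would matter only a little, through beginning conjugation with the growing C2-C1 double bond. For the energy of reaction, the forecaster argued that the strong new ester carbonyl would be the main driving force, and that the conjugated enone would add to it. It expected a strongly downhill step.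

Now you need a convention: the level is ωB97M-V/def2-TZVP//B3LYP-D3(BJ)/def2-SVP in the gas phase and the energies are given in electronic energy, unless something else is named; a barrier is counted from the reactant at its lowest located minimum. For this saddle point the calculation finds a barrier of 24.8 kcal/mol in electronic energy above the reactant at its lowest located minimum at ωB97M-V/def2-TZVP//B3LYP-D3(BJ)/def2-SVP in the gas phase. On the height of the climb, the blind forecast of 23.0 kcal/mol for the barrier in electronic energy above the reactant at its lowest located minimum at ωB97M-V/def2-TZVP//B3LYP-D3(BJ)/def2-SVP in the gas phase was 1.8 kcal/mol too low, which counts as a hit. The two sides are separated by a reaction energy of -38.2 kcal/mol in electronic energy between the separate, relaxed molecules of the two sides at ωB97M-V/def2-TZVP//B3LYP-D3(BJ)/def2-SVP in the gas phase. The blind forecast of -25.0 kcal/mol for the reaction energy in electronic energy between the separate, relaxed molecules of the two sides at ωB97M-V/def2-TZVP//B3LYP-D3(BJ)/def2-SVP in the gas phase was 13.2 kcal/mol too high.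

Is that one figure the barrier? It is one of several correct ones. Start with the vibrations: going from electronic energy to electronic energy with zero-point energy at B3LYP-D3(BJ)/def2-SVP in the gas phase lowers the barrier, counted from the reactant at its lowest located minimum, by 1.3 kcal/mol. The next kind in line is a barrier of 23.3 kcal/mol in enthalpy above the reactant at its lowest located minimum at ωB97M-V/def2-TZVP//B3LYP-D3(BJ)/def2-SVP in the gas phase. Then you reach a barrier of 24.3 kcal/mol in free energy (harmonic, 1 atm) above the reactant at its lowest located minimum at ωB97M-V/def2-TZVP//B3LYP-D3(BJ)/def2-SVP in the gas phase. What if the low modes are handled in another way? You then have a barrier of 23.8 kcal/mol in free energy (low modes after Grimme, 1 atm) above the reactant at its lowest located minimum at ωB97M-V/def2-TZVP//B3LYP-D3(BJ)/def2-SVP in the gas phase. One term remains. The standard state of a free energy for dissolved species is the agreed reference concentration of one mole per litre, in place of the reference pressure used for a gas. With that reference, going from electronic energy to free energy (harmonic, 1 M) at B3LYP-D3(BJ)/def2-SVP in the gas phase moves the barrier, counted from the reactant at its lowest located minimum, by 0.6 kcal/mol, which counts as about the same.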